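Reading `C=C1[C@H](n2cc(C)c(=O)[nH]c2=O)O[C@H](CO)[C@H](O)[C@@H]1[OH:2].CN(C)c1cc[n+:8]([C:3](C)=O)cc1.CC(C)C(=O)[O-:9]>>C=C1[C@H](n2cc(C)c(=O)[nH]c2=O)O[C@H](CO)[C@H](O)[C@@H]1[O:2][C:3](C)=O.CC(C)C(=O)[OH:9].CN(C)c1cc[n:8]cc1`, the bonds to make are O2-C3 and H2-O9, and the bonds to break are C3-N8 and O2-H2. The drawing shows an acyl transfer from an acyl pyridinium ion to an alcohol, with a carboxylate taking the proton.

Look at what is attached to these atoms. The substrate carries a six-membered ring with one ring oxygen. O2 is a hydroxyl oxygen on a carbon of that ring, and H2 is bonded to O2. The neighbouring ring carbon bears the methylene group. The substrate has two further hydroxyl groups, one on the ring and one on the side chain. C3 is the carbonyl carbon of the acetyl group, with a methyl group and the carbonyl oxygen beside its bond to N8. N8 is the ring nitrogen of the pyridinium and bears the formal positive charge, and the dimethylamino group stands on the ring carbon opposite it. O9 is an oxygen of the isobutyrate, which bears the formal negative charge. In the products the acetyl group is on O2, the former H2 is on O9, and the pyridine is neutral.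

How close do O2 and C3 stand at the saddle point, and how far is C3 from N8? Does H2 stand closer to O2 or to O9?

The reactants have C3-N8 of length 1.45 Å in the path's first minimum and O2-H2 at 1.00 Å at the start of the path. The optimised saddle point has 1.94 Å for O2-C3 and 1.17 Å for H2-O9 and 1.53 Å for C3-N8 and 1.25 Å for O2-H2. The new bonds in the products measure O2-C3 at 1.35 Å at the product end and H2-O9 at 0.97 Å at the product end.

Distances need a second measure beside them. Here the Wiberg bond orders are those of GFN2-xTB. How is the bonding at C3 shared between O2 and N8? The saddle point has a bond order of 0.35 for O2-C3 in the transition structure and a bond order of 0.82 for C3-N8. And how is H2 shared between O2 and O9? The same structure has a bond order of 0.37 for O2-H2 and a bond order of 0.47 for H2-O9.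

What does it cost to reach this arrangement, and where does the step finish? For both questions, energies are gas-phase electronic energy, counted from the minimum at the start of the path; in that minimum the molecules form a single complex. Geometries and energies rest on OrbMol v2, a neural network potential. The potential stands in for ωB97M-V with def2-TZVPD. Each electronic energy holds a correction from a small network taught on like steps at the potential's target DFT level. The step has an activation barrier of 11.7 kcal/mol. It finishes with a reaction energy that comes to -17.7 kcal/mol from the first minimum to the last, the products staying together as one complex. The start is one located arrangement of the partners, in one conformer, which need not be the lowest. Electronic energies include no zero-point energy, and a hydrogen moves in this step. The path ends with the pyridine off the carbon, and a shallow adduct in between cannot be ruled out at the reference level.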